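`C=[C:1]1OC[CH:2]1[NH:6][C:4](N)=O`

How does the urea carbon C4 get from N6 over to C1 in this four-membered ring, and what does the trip cost?

Begin with the groups on the reacting atoms. C1 sits in a four-membered ring together with the ring oxygen, a ring methylene group and C2, and it carries an exocyclic methylene group. C2 carries N6, and N6 carries C4, which holds an amino group and a carbonyl oxygen. Here is the reaction as drawn: `C=[C:1]1OC[CH:2]1[NH:6][C:4](N)=O>>[H]/[N:6]=[CH:2]\CO[C:1](=C)[C:4](N)=O`. Read the two sides against each other. C4-C1 forms, while C1-C2 and C4-N6 break, and C2-N6 rises to a double bond. The ring is gone on the right-hand side: C2 is now an imine carbon, and C1 keeps its methylene group and holds C4. At the transition state the reacting atoms C1, C2, N6 and C4 form a ring of four atoms.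

Now, what might one guess from the drawing alone? The forecaster reasoned that passing C4 through four centres would be costly. It expected the loss of the bond from C4 to nitrogen to add to that cost. The forecaster argued that C1-C2 would be the weakest bond. It reasoned that stretching C1-C2 would put positive character on C1 and negative character on C2, and that the ring oxygen and N6 would stabilise those charges, but it probably had this polarity backwards, since the lone pair on N6 stabilises positive rather than negative charge on C2. It expected its assumed charge pattern to push C4 off N6 and toward C1. The forecaster concluded that C1-C2 would break first. C4-N6 and C4-C1 should then change in a second phase, and the path should run in two stages. The transition state should sit midway between reactant and product, and the forecaster judged it central.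

To follow the path, we need a scale. What follows is electronic energy at B3LYP-D3(BJ)/def2-SVP in the gas phase wherever nothing else is named, with each barrier counted from the minimum at the reactant end of the path. For the bonds, the bond orders are of Wiberg's kind, in the IAO basis and the charges are IAO charges.

Look at C4-C1, C1-C2 and C4-N6 on the climb. 24% into the stretch of the path in which the bonds change, the electronic energy at B3LYP-D3(BJ)/def2-SVP in the gas phase stands at 69.2 kcal/mol above the minimum at the reactant end of the path; C4-C1 is 2.23 Å long (bond order 0.09), C1-C2 is 1.80 Å long (0.80), C4-N6 is 1.53 Å long (0.88).

Where does the transition state lie? The transition state lies at 52% of the stretch of the path in which the bonds change. The blind forecast that the transition state would be central holds: judged by how far the bond changes have come at the transition state, 54% on average (under 40% early, over 60% late), the transition state is central; the per cent of the stretch says where it lies on the way, which is another measure.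

How high is that saddle point? The calculation gives a barrier of 98.5 kcal/mol in electronic energy above the minimum at the reactant end of the path at ωB97M-V/def2-TZVP//B3LYP-D3(BJ)/def2-SVP in the gas phase. Beside it stands a barrier of 98.9 kcal/mol in electronic energy above the minimum at the reactant end of the path at B3LYP-D3(BJ)/def2-SVP in the gas phase. The blind forecast of 38.0 kcal/mol for the barrier in electronic energy above the minimum at the reactant end of the path at B3LYP-D3(BJ)/def2-SVP in the gas phase came out 60.9 kcal/mol too low.

Do the three bonds change in one sweep or one after the other? The blind forecast that the path would run in two stages does not hold: along the path the bonds change in one stage. Each bond has its own mark on the stretch. C1-C2 reaches half of its change at 44% of the stretch of the path in which the bonds change, C4-N6 reaches half of its change at 49% of that stretch and C4-C1 reaches half of its change at 55% of that stretch. The blind forecast that C1-C2 would change before C4-C1 along the path has the numbers leaning in its favour: they put C1-C2 ahead, though not by enough on every measure for a firm call.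

Take C4-C1, C1-C2 and C4-N6 once more, at the close of the stretch. 100% into the stretch of the path in which the bonds change, the electronic energy at B3LYP-D3(BJ)/def2-SVP in the gas phase stands at 45.0 kcal/mol above the minimum at the reactant end of the path; C4-C1 is 1.59 Å long (bond order 0.88), C1-C2 is 2.37 Å long (0.02), C4-N6 is 2.28 Å long (0.06).

The point at 100% of that stretch is not the path's end: its energy stands 36.2 kcal/mol above the minimum at the product end of the path. The whole step comes with a reaction energy in electronic energy between the minima at the two ends of the path at B3LYP-D3(BJ)/def2-SVP in the gas phase that comes to 8.8 kcal/mol.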